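`[N-:8]=[N+:5]=[O:1].CC(C)(C)[CH:7]=[C:2](C)C>>CC(C)(C)[C@H:7]1[N:8]=[N:5][O:1][C:2]1(C)C`

`[N-:8]=[N+:5]=[O:1].CCOC(=O)[CH:7]=[C:2](C)C>>CCOC(=O)[C@H:7]1[N:8]=[N:5][O:1][C:2]1(C)C`

Each of the two reactions drawn here, read from left to right, is a 1,3-dipolar cycloaddition of nitrous oxide to an alkene.

One group is all that separates the two drawings: the tert-butyl member carries a tert-butyl group on C7, where the ethoxycarbonyl member carries an ethoxycarbonyl group, an ethyl ester joined to C7 through its carbonyl carbon. Everything else is shared. The nitrous oxide is a linear chain of three atoms, with N5 in the middle, N8 at one end and O1 at the other. Each alkene has its double bond between C2 and C7. C2 bears two methyl groups, and C7 bears one hydrogen and the changed group. Two bonds form in both reactions: O1-C2 and N8-C7. C2-C7 drops to a single bond, and O1-N5 drops to a single bond. The changed group sits directly on a reacting atom: C7 gains the bond to N8. Each product is a ring of five atoms, running C2, C7, N8, N5, O1 and back to C2, with a double bond drawn between N8 and N5. The two methyl groups remain on C2, and C7 keeps its hydrogen and the group that marks its member.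

The energies at both levels rest on the geometries optimised at B3LYP-D3(BJ)/def2-SVP; the numbers compared are electronic energies in the gas phase; either member's barrier starts from the separated molecules; which barrier is the lower is said only for gaps over 1.0 kcal/mol. At B3LYP/def2-SVP one finds a barrier of 28.9 kcal/mol for the tert-butyl member and of 30.1 kcal/mol for the ethoxycarbonyl member; between the two lies a gap of 1.2 kcal/mol, the tert-butyl member being the lower. The tert-butyl member comes to a barrier of 21.9 kcal/mol at B3LYP-D3(BJ)/def2-SVP, the ethoxycarbonyl member to one of 24.0 kcal/mol; the tert-butyl member's is the lower by 2.1 kcal/mol. Between B3LYP/def2-SVP and B3LYP-D3(BJ)/def2-SVP the two barriers move by -7.0 kcal/mol (the tert-butyl member) and -6.1 kcal/mol (the ethoxycarbonyl member); the gap, the ethoxycarbonyl member's barrier less the tert-butyl member's, goes from +1.2 kcal/mol to +2.1 kcal/mol: a move of 0.9 kcal/mol. Across 245 counted pairs of 216 reactions in this class, the same change of level moves a barrier by 5.6 kcal/mol in the median and a pair's gap by 0.4 kcal/mol, sizes without sign; eight of ten gaps move by 0.8 kcal/mol or less; of the 124 pairs with a called gap at B3LYP/def2-SVP the order is the same at B3LYP-D3(BJ)/def2-SVP for 110, the other way round for none and too close to call for 14; this pair is among those counted. If a further pair of this class is in question, the estimate of the gap at B3LYP-D3(BJ)/def2-SVP is the gap at B3LYP/def2-SVP, to within 0.8 kcal/mol in eight cases of ten; a barrier by itself moves by 5.6 kcal/mol in the median, at least twice as far as a gap (0.4 kcal/mol); none of these numbers says how accurate either level is. This pair's gap moves by 0.9 kcal/mol, beyond the allowance of 0.8 kcal/mol; the pair's order holds: the tert-butyl member has the lower barrier at B3LYP/def2-SVP and at B3LYP-D3(BJ)/def2-SVP.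

How often such an estimate holds was counted on some computed cases of the class; for further cases it may hold less often.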